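The first reaction is `[H]/N=[C:2](\C[C:1](C)=[O:4])[NH:5]C>>[H]/N=[C:2]1\C[C:1](C)([NH:5]C)[O:4]1`, and the second reaction is `C[C:13](=[CH:11]N/[C:7](N)=[CH:8]\O)[CH3:10]>>C[C:13]([CH:11]1N[C:7]1(N)[CH2:8]O)=[CH2:10]`. Of the amidine that shifts its methylamino group onto a ketone carbon while a four-membered ring closes, and the open chain that moves a methyl hydrogen along itself while a three-membered nitrogen ring closes, which has the higher barrier, and how far does the gap between them move on the way from electronic energy to free energy?

The reactant of the first reaction, `[H]/N=[C:2](\C[C:1](C)=[O:4])[NH:5]C`, is an open chain of eight heavy atoms, built around C2. That carbon has three neighbours: an imine nitrogen bearing one hydrogen, joined by a double bond; N5; and a methylene carbon. N5 is the nitrogen of a methylamino group, with one hydrogen and one methyl group of its own. The methylene carbon is joined to C1, a ketone carbon that bears a methyl group and a double bond to O4. One end of the molecule is an amidine and the other a ketone, with one methylene carbon between them.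

Two bonds form in this step and one breaks. N5-C2 breaks, and the methylamino group leaves the amidine carbon. N5-C1 forms, and the same group now stands on the ketone carbon. C2-O4 forms, and C1-O4 drops to a single bond. The reacting atoms N5, C1, O4 and C2 form a ring of four atoms at the transition state. The nitrogen moves from one carbon to the other, and the oxygen stays on C1 and acquires C2 as a second neighbour.

The product, `[H]/N=[C:2]1\C[C:1](C)([NH:5]C)[O:4]1`, has a ring that the reactant lacks. Its four members are C1, O4, C2 and the methylene carbon. C1 is now a saturated carbon with four neighbours: its methyl group, N5, O4 and the methylene carbon. N5 keeps its hydrogen and its methyl group. C2 keeps its double bond to the imine nitrogen and now bears O4 where N5 stood. The ketone group has gone, the amidine has gone, and in their place stand a ring oxygen and a methylamino group on a ring carbon.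

The second reaction begins with `C[C:13]([CH3:10])=[CH:11]N/[C:7](N)=[CH:8]\O`, an open chain of nine heavy atoms. At one end C13 bears two methyl groups, one of them C10 with its hydrogen H10, and a double bond to C11. C11 carries one hydrogen and is joined to a nitrogen with one hydrogen of its own. That nitrogen is joined to C7, which bears an amino group and a double bond to C8. C8 ends the chain with one hydrogen and a hydroxyl group. Two carbon-carbon double bonds stand on either side of the nitrogen.

Here too two bonds form and one breaks. C10-H10 breaks, and H10 moves to C8, where C8-H10 forms. C7-C11 forms, and with it a ring closes. Three other bonds change their order: C10-C13 rises to a double bond, while C13-C11 and C7-C8 each drop to a single bond. The reacting atoms C7, C8, H10, C10, C13 and C11 form a ring of six atoms at the transition state.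

The product, `[CH2:10]=[C:13](C)[CH:11]1N[C:7]1(N)[CH2:8]O`, has a ring of three members: C7, C11 and the nitrogen between them. C7 is now a saturated carbon with the amino group, the ring nitrogen, C11 and C8 as its neighbours. C8 has become a methylene carbon bearing the hydroxyl group. C11 has one hydrogen and stands in the ring, joined to C13. C13 bears its remaining methyl group and a double bond to C10, which is now a methylene end. One carbon-carbon double bond is left at the end where there were two at the start, and the hydroxyl group that stood on a double bond now stands on a saturated carbon.

Side by side, the two drawings share a plan. Each starts from one open chain and ends as one molecule with one new ring. Each has two bonds that form and one that breaks, and each reactant bears two nitrogens and one oxygen. Beyond that they part. In the first reaction a nitrogen moves between two carbons and every atom of the reacting ring is a heavy atom; in the second reaction a hydrogen moves along the chain and a carbon-carbon bond closes the ring. The first product has a ring with oxygen in it, the second product a ring with nitrogen in it. The first reaction gives up a carbon-oxygen double bond, the second reaction a carbon-carbon double bond.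

Read off the bonds that change in the two drawings, one or more of the bonds that form or break in the second reaction end at a hydrogen atom, in the first reaction none does; both start from one molecule and end as one; the two are paired because their electronic barriers lie within 5.0 kcal/mol, their heavy atoms within three, they share no molecule and are not of one class.

All barriers here stand at ωB97M-V/def2-TZVP on geometries from B3LYP-D3(BJ)/def2-SVP in the gas phase; each barrier is counted from the minimum at the reactant end of the path. Zero-point and thermal terms come from a frequency calculation at B3LYP-D3(BJ)/def2-SVP, at 298.15 K.

For the first reaction, in kcal/mol: 75.5 in electronic energy, 73.8 with zero-point energy, 72.9 as an enthalpy, 76.4 as a free energy (harmonic, 1 atm), 75.3 as a free energy (low modes after Grimme, 1 M).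

For the second reaction, in kcal/mol: 70.7 in electronic energy, 67.1 with zero-point energy, 66.3 as an enthalpy, 69.4 as a free energy (harmonic, 1 atm), 68.6 as a free energy (low modes after Grimme, 1 M).

From 1 atm to 1 M neither free-energy barrier moves: in each reaction one species becomes one saddle point. The low modes' treatment after Grimme moves the first reaction's barrier by -1.1 and the second's by -0.8 kcal/mol in the last step, apart from the standard state.

In electronic energy the first reaction's barrier is the higher by 4.8 kcal/mol, in free energy (low modes after Grimme, 1 M) by 6.7 kcal/mol: the gap has grown by 1.9 kcal/mol.

Step by step, the first reaction's barrier less the second's changes by +1.9 with zero-point energy, by -0.1 on the way to enthalpy, by +0.4 on the way to free energy and by -0.3 kcal/mol in the last step: together +1.9 kcal/mol, from +4.8 kcal/mol in electronic energy to +6.7 kcal/mol in free energy (low modes after Grimme, 1 M); a plus raises the first reaction's barrier against the second's.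

No other step moves the gap as far as zero-point energy does; in 74 of every 100 pairs of this kind (a hydrogen at the changing bonds in one reaction alone; both from one molecule to one) drawn as this one is, computed alike, in which one step leads at all, the same step leads.

With zero-point energy the second reaction's barrier changes by -3.6 and the first reaction's by -1.7 kcal/mol: the lower step, by 1.9 kcal/mol, is the second reaction's.

C10-H10 sits in the methyl group on C13, at one end of the chain of the second reaction as drawn. In the calculation, above 2,500 cm-1 the first reaction has ten modes in the reactant and ten at the saddle point, the second twelve and eleven; in both the first count equals the number of bonds to hydrogen atoms; the second reaction has one such mode fewer at its saddle point and one bond to hydrogen that breaks, C10-H10; the first reaction has none fewer and none that breaks.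

Read across the two reactions, of the two zero-point steps the modes above 2,500 cm-1 give -0.1 in the first reaction and -3.7 kcal/mol in the second, 3.6 kcal/mol apart, the lower in the second reaction; all other modes together give -1.6 in the first and +0.1 kcal/mol in the second.

For the pair drawn at the start, the zero-point step is the lower where a hydrogen is among the atoms whose bonds form or break, as in 79 of 100 pairs of this kind; here every pair of the kind is counted, whichever step leads, and only the two zero-point steps are compared.

The modes above 2,500 cm-1 are the stretches of the bonds to hydrogen; in the second reaction the hydrogen whose bond breaks has no such stretch at the saddle point, and that stretch's zero-point energy comes off the barrier; all other modes together take back 1.7 kcal/mol of the 3.6 kcal/mol that the modes above 2,500 cm-1 put between the two zero-point steps.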